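Notes to self on one step, forecast first, calculation second. The forecaster could see the drawn structures, the list of changing bonds, the level and the medium. Every number from the calculation stayed hidden from it, energies and lengths alike. The step as drawn: `O=[CH:5][NH:1]C[CH:4]=[N+:7]=[N-:8]>>O=[CH:5][CH:4]1C[NH:1][N:8]=[N:7]1`.

Read the left side atom by atom. N1 carries the formyl group, whose carbon is C5. N1 is joined through a methylene carbon to C4, the carbon of the diazo group, with N7 bonded to C4 and N8 at the end of the chain. On the right, the formyl group stands on C4 and a ring of five atoms has closed: C4, the methylene carbon, N1, N8 and N7. Two bonds form and one breaks: N1-N8 forms, C4-C5 forms, N1-C5 breaks. C4-N7 drops to a single bond.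

The forecaster pictured C5 moving from N1 over to C4 and N1 closing onto N8 in that same motion. It reasoned that C4 should attack C5 as the nucleophilic end of the diazo group. The forecaster expected N1 to be a poor leaving group because its lone pair would be tied up with the carbonyl. It also thought that the single methylene bridge would make the transfer of C5 awkward. It judged the geometric demands of doing everything in one step to be severe. The forecaster expected the new N1-N8 bond to pay back only part of the cost. It concluded that these demands should dominate the barrier. The forecaster expected C4-C5 to be somewhat long at the transition state and N1-C5 to be considerably stretched. It reasoned that bond making and bond breaking would be roughly balanced, which should put the transition state midway along the path.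

Now the height of the pass. What follows is electronic energy at ωB97M-V/def2-TZVP on geometries from B3LYP-D3(BJ)/def2-SVP in the gas phase wherever nothing else is named, with each barrier counted from the minimum at the reactant end of the path. In the calculation, keeping the structures of the saddle point and of the minima on both sides as B3LYP-D3(BJ)/def2-SVP gave them, the barrier in electronic energy above the minimum at the reactant end of the path in the gas phase is 57.6 kcal/mol at B3LYP-D3(BJ)/def2-SVP, 55.9 kcal/mol at M06-2X/def2-TZVP and 52.6 kcal/mol at ωB97M-V/def2-TZVP. The blind forecast of 45.0 kcal/mol for the barrier in electronic energy above the minimum at the reactant end of the path at ωB97M-V/def2-TZVP//B3LYP-D3(BJ)/def2-SVP in the gas phase was 7.6 kcal/mol too low.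

Between the two ends of the path, the calculation has a 6.3 kcal/mol reaction energy in electronic energy between the minima at the two ends of the path at ωB97M-V/def2-TZVP//B3LYP-D3(BJ)/def2-SVP in the gas phase.

Next, geometry, starting with the bond that breaks. The optimised structures have N1-C5 at 1.36 Å at the reactant end of the path and N1-C5 at 1.77 Å at the transition state. The forecast of 1.90 Å for N1-C5 was 0.13 Å too long, which counts as a hit.

Now the carbon-carbon bond that forms. The saddle point has C4-C5 at 2.27 Å, and the path ends with C4-C5 at 1.53 Å at the product end of the path. The blind forecast of 2.00 Å for C4-C5 at the transition state was 0.27 Å too short.

The ring closure between the two nitrogens is the remaining length. Here the saddle point shows N1-N8 at 1.47 Å, and the product structure has N1-N8 at 1.35 Å at the product end of the path.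

Now the electrons, and how far each bond has come. Charges are IAO charges and bond orders are Wiberg bond orders in the IAO basis, at B3LYP-D3(BJ)/def2-SVP. N1 and N8 are the pair that close the ring. For the first of them the calculation has N1 with a charge of -0.33 e at the reactant end of the path and N1 with a charge of -0.12 e at the transition state. For the terminal nitrogen it has N8 with a charge of -0.14 e at the reactant end of the path and N8 with a charge of -0.19 e at the transition state. Inside the diazo unit the saddle point has an N8-N7 bond order of 1.61 and a C4-N7 bond order of 1.36.

Then the three bonds that form or break. For the nitrogen-nitrogen closure, N1-N8 has covered 81% of the way to its product bond order, with an N1-N8 bond order of 0.97. The breaking bond stands at an N1-C5 bond order of 0.56, and N1-C5 has covered 54% of the way to its product bond order. The carbon-carbon bond stands at a C4-C5 bond order of 0.32, and C4-C5 has covered 33% of the way to its product bond order. N1-N8 is further along than N1-C5 at the transition state, and at the transition state, N1-C5 is further along than C4-C5. Along the path the bonds change in one stage, with a synchronicity of 0.78 at the transition state. The three forming and breaking bonds have made 56% of their change in bond order on average at the transition state.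

Where the saddle point lies on the path is the remaining question. The blind forecast that the transition state would be central holds: this is a central transition state.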